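Faced with `C=[C:1]=[C:6](C)[C:5](C)(N)[C:7](=O)O>>C=[C:1]1[C:6](C)([C:7](=O)O)[C:5]1(C)N`, the forecaster thought of a single motion. An allene goes in, and a three-membered ring carrying an exocyclic double bond comes out. Reading the drawing atom by atom, C1 is the central allene carbon, and it still bears the terminal methylene group. C6 is its neighbour and holds a methyl group. Next to C6 sits C5, a quaternary carbon with a methyl group, the amino group and the carboxyl carbon C7. Two bonds form and one breaks. C5-C1 forms and closes the ring, C7-C6 forms, and C5-C7 breaks, so the carboxyl group moves from C5 over to C6. C6-C1 drops to a single bond. In the drawn product the ring is made of C1, C5 and C6. C5 keeps its methyl and amino groups, while C6 now holds a methyl group and the carboxyl group.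

The forecaster reasoned that ring closure, migration and the loss of the allene would all happen in one go. It judged that nothing about the substituents would make this easy. The amino and methyl groups on C5 might lend some help as C7 departed. The carbonyl might also hold charge on the migrating fragment. The forecaster argued that geometry would still count for more. C5 would have to pivot toward C1 while C7 slid along the edge between C5 and C6. The forecaster concluded that these demands would fix the height of the barrier.

The forecaster expected an uphill step, with an allene traded for a small ring bearing two fully substituted carbons. It reasoned that the transition state of such a step should look like the product. Both forming bonds should then be well along, and the transition state should count as late. The forecaster expected C5-C1 to be the shorter contact because C1 was already attached to C6. It expected C7-C6 to be somewhat longer because that contact would still have to span a bridging position.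

Now the height of the climb. Unless something else is named, an energy here is an electronic energy at ωB97M-V/def2-TZVP on geometries from B3LYP-D3(BJ)/def2-SVP in the gas phase, and a barrier is counted from the minimum at the reactant end of the path. Keeping the structures of the saddle point and of the minima on both sides as B3LYP-D3(BJ)/def2-SVP gave them, the barrier in electronic energy above the minimum at the reactant end of the path in the gas phase is 74.3 kcal/mol at B3LYP-D3(BJ)/def2-SVP, 73.4 kcal/mol at M06-2X/def2-TZVP and 73.9 kcal/mol at ωB97M-V/def2-TZVP. The blind forecast of 68.0 kcal/mol for the barrier in electronic energy above the minimum at the reactant end of the path at ωB97M-V/def2-TZVP//B3LYP-D3(BJ)/def2-SVP in the gas phase came out 5.9 kcal/mol too low. For the step as a whole, the calculation adds a reaction energy in electronic energy between the minima at the two ends of the path at ωB97M-V/def2-TZVP//B3LYP-D3(BJ)/def2-SVP in the gas phase that comes to 2.9 kcal/mol.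

On to the ring closure. The new bond ends as C5-C1 measuring 1.46 Å at the product end of the path, and the optimised structure has C5-C1 measuring 1.90 Å at the transition state. The forecast of 1.95 Å for C5-C1 came out 0.05 Å too long, which counts as a hit.

The carboxyl carbon's new bond comes next. It ends as C7-C6 measuring 1.50 Å at the product end of the path, and the computed geometry holds C7-C6 measuring 1.63 Å at the transition state. The forecast of 2.10 Å for C7-C6 came out 0.47 Å too long. C7-C6 at the transition state, 1.63 Å, is shorter than C5-C1, 1.90 Å. The forecast that C5-C1 would be the shorter contact does not hold.

The bond being given up starts as C5-C7 measuring 1.54 Å at the reactant end of the path and stands at C5-C7 measuring 1.62 Å at the transition state. C7-C6 at the transition state, 1.63 Å, and C5-C7, 1.62 Å, are about the same.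

The motion across the top comes with a single imaginary frequency of 491i cm-1. C5-C1 makes up 87% of the stretching of the three forming and breaking bonds in the imaginary mode, C7-C6 makes up 4% of the stretching of the three forming and breaking bonds in the imaginary mode, and C5-C7 makes up 9% of the stretching of the three forming and breaking bonds in the imaginary mode.

One yardstick is needed for the remaining questions: the charges are IAO charges and the bond orders are of Wiberg's kind, in the IAO basis, at B3LYP-D3(BJ)/def2-SVP. Around the carboxyl carbon, the calculation has C7-C6 with a bond order of 0.73 at the transition state and C5-C7 with a bond order of 0.73. At the ring, the computed structure carries C5-C1 with a bond order of 0.49 and C6-C1 with a bond order of 1.41.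

Now the course of events. The path runs in two stages through a single transition state, with no minimum between them. Along the path C7-C6 changes before C5-C1, and along the path C7-C6 changes before C5-C7.

That leaves the position of the top along the path. C5-C1 stands at 50% of its change in bond order at the transition state, C7-C6 stands at 74% of its change in bond order, and C5-C7 stands at 20% of its change in bond order. The three forming and breaking bonds have made 48% of their change in bond order on average, with a synchronicity of 0.71 at the transition state. The blind forecast that the transition state would be late does not hold: this is a central transition state.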